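Exam question: what happens to the bonds along the path of the reaction `CC[C:7]#[N+:8][O-:2].CC(=O)[C:3](C)=[CH2:9]>>CC[C:7]1=[N:8][O:2][CH2:9][C@@:3]1(C)C(C)=O`?

The ring in which the bonds change has five atoms: C7, N8, O2, C9 and C3. The step drawn here, read from left to right, is a 1,3-dipolar cycloaddition of a nitrile oxide to an alkene. Three of the ring atoms come from `CC[C:7]#[N+:8][O-:2]`: C7 carries the ethyl group and is drawn with a triple bond to N8, N8 bears a positive formal charge, and O2, bonded to N8, bears a negative formal charge. The other two come from `CC(=O)[C:3](C)=[CH2:9]`: C3 carries a methyl group and an acetyl group and is joined by a double bond to the methylene end C9. The transition state is s-trans: the non-reacting carbonyl group on C3 has its oxygen on the side of its bond to C3 away from the double bond C3-C9.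

The product is drawn as `CC[C:7]1=[N:8][O:2][CH2:9][C@@:3]1(C)C(C)=O`. Its ring runs from C7 to N8, O2, C9 and C3, and back to C7. Two bonds form: C7-C3 joins the two carbons C7 and C3, and O2-C9 joins the oxygen to the methylene end. C3-C9 drops to a single bond, and C7-N8 is drawn double in the ring. In the product C3 is bonded to four carbons: C7, C9, the methyl carbon and the acetyl carbon.

Three things stay open: the place of the transition state, its height, and the order in which the new bonds change.

What follows is electronic energy at B3LYP-D3(BJ)/def2-SVP in the gas phase, with each barrier counted from the complex of the two partners, wherever nothing else is named. Bond orders are Wiberg bond orders in the IAO basis.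

The atoms to watch are C7 and C3, and O2 and C9. The point at 3% of the stretch of the path in which the bonds change has an electronic energy at B3LYP-D3(BJ)/def2-SVP in the gas phase of 7.9 kcal/mol above the complex of the two partners, with 2.66 Å for C7-C3 (bond order 0.04), 2.49 Å for O2-C9 (0.07).

Where does the transition state lie? The transition state lies at 41% of the stretch of the path in which the bonds change.

How high is this saddle point? The calculation finds a 16.2 kcal/mol barrier above the complex of the two partners, in electronic energy at B3LYP-D3(BJ)/def2-SVP in the gas phase. Beside it stands an 18.3 kcal/mol barrier above the complex of the two partners, in electronic energy at ωB97M-V/def2-TZVP//B3LYP-D3(BJ)/def2-SVP in the gas phase.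

How far have the two forming bonds come at the transition state? At the transition state the two forming bonds stand, on average, at 31% of their change in bond order; under 40% counts as early and over 60% as late, so it is early; the per cent of the stretch measures something else, the place on the way.

Which of the two stands further on there? O2-C9 and C7-C3 are about equally far along at the transition state.

Do the two bonds change together or one after the other? Along the path O2-C9 and C7-C3 change together.

Where does each of them reach half of its change? C7-C3 reaches half of its change at 56% of the stretch of the path in which the bonds change, and O2-C9 reaches half of its change at 54% of that stretch.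

The path runs in one stage.

Back to the atoms C7, C3, O2 and C9. The point at 98% of the stretch of the path in which the bonds change has an electronic energy at B3LYP-D3(BJ)/def2-SVP in the gas phase of 20.6 kcal/mol below the complex of the two partners, with 1.63 Å for C7-C3 (bond order 0.88), 1.55 Å for O2-C9 (0.88).

The path goes on beyond the point at 98% of that stretch: the energy there is still 7.5 kcal/mol above the minimum at the product end of the path. The calculation gives a reaction energy of -28.1 kcal/mol between the minima at the two ends of the path, in electronic energy at B3LYP-D3(BJ)/def2-SVP in the gas phase. On the same geometries the more reliable ωB97M-V/def2-TZVP gives this step a reaction energy of -36.8 kcal/mol.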